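I start with the bonds in `C[C:9]#[N+:5][C-:4](c1c(F)c(F)c(F)c(F)c1F)[CH:6]=[CH2:8]>>C[C:9]1=[N:5][C:4](c2c(F)c(F)c(F)c(F)c2F)=[CH:6][CH2:8]1`. C9-C8 forms. I draw one new bond, and no bond breaks as drawn. C6-C8 drops to a single bond. C4-C6 rises to a double bond. C9-N5 goes from a triple bond to a double bond. The methyl group stays on C9 and the pentafluorophenyl group stays on C4. The reactant carries a plus charge on N5 and a minus charge on C4; the product as drawn carries neither. The product has a five-membered ring.

The step drawn here, read from left to right, is a 1,5-electrocyclisation of a C-vinyl nitrile ylide.

Now the open questions. How high is the barrier? Which number do I mean when I say barrier? How far does that number move with the kind of energy, with the level, with the medium? Where does the step end up in energy?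

I need a convention before any number. Barriers are counted from the reactant at its lowest located minimum; unless something else is named they are given in electronic energy, in the gas phase, at ωB97M-V/def2-TZVP//B3LYP-D3(BJ)/def2-SVP. The calculation gives a barrier of 8.6 kcal/mol in electronic energy above the reactant at its lowest located minimum at ωB97M-V/def2-TZVP//B3LYP-D3(BJ)/def2-SVP in the gas phase. I take that as my reference and walk through the kinds of energy one at a time.

Zero-point energy comes next, and I write down a barrier of 8.1 kcal/mol in electronic energy with zero-point energy above the reactant at its lowest located minimum at ωB97M-V/def2-TZVP//B3LYP-D3(BJ)/def2-SVP in the gas phase. I repeat the switch on the level of the geometry. Going from electronic energy to electronic energy with zero-point energy at B3LYP-D3(BJ)/def2-SVP in the gas phase moves the barrier, counted from the reactant at its lowest located minimum, by 0.5 kcal/mol, which counts as about the same.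

Now enthalpy. The enthalpy of activation is the enthalpy of the saddle point minus that of the reactant: electronic energy plus zero-point and thermal terms plus the pressure-volume term. The step has a barrier of 7.4 kcal/mol in enthalpy above the reactant at its lowest located minimum at ωB97M-V/def2-TZVP//B3LYP-D3(BJ)/def2-SVP in the gas phase. I run the same check again. Going from electronic energy to enthalpy at B3LYP-D3(BJ)/def2-SVP in the gas phase lowers the barrier, counted from the reactant at its lowest located minimum, by 1.2 kcal/mol.

Free energy is next, and I note a barrier of 9.3 kcal/mol in free energy (harmonic, 1 atm) above the reactant at its lowest located minimum at ωB97M-V/def2-TZVP//B3LYP-D3(BJ)/def2-SVP in the gas phase. Same check once more: going from electronic energy to free energy (harmonic, 1 atm) at B3LYP-D3(BJ)/def2-SVP in the gas phase moves the barrier, counted from the reactant at its lowest located minimum, by 0.7 kcal/mol, which counts as about the same.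

I turn to the treatment of the low modes, and the saddle point stands at a barrier of 8.9 kcal/mol in free energy (low modes after Grimme, 1 atm) above the reactant at its lowest located minimum at ωB97M-V/def2-TZVP//B3LYP-D3(BJ)/def2-SVP in the gas phase. Again the check: going from electronic energy to free energy (low modes after Grimme, 1 atm) at B3LYP-D3(BJ)/def2-SVP in the gas phase moves the barrier, counted from the reactant at its lowest located minimum, by 0.3 kcal/mol, which counts as about the same.

The standard state is the last switch among the kinds of energy. With harmonic modes I have a barrier of 9.3 kcal/mol in free energy (harmonic, 1 M) above the reactant at its lowest located minimum at ωB97M-V/def2-TZVP//B3LYP-D3(BJ)/def2-SVP in the gas phase. With the low modes after Grimme I have a barrier of 8.9 kcal/mol in free energy (low modes after Grimme, 1 M) above the reactant at its lowest located minimum at ωB97M-V/def2-TZVP//B3LYP-D3(BJ)/def2-SVP in the gas phase.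

I keep the geometries now and change the level. On the geometries optimised at B3LYP-D3(BJ)/def2-SVP, the saddle point's and those of the minima on both sides, the barrier in electronic energy above the reactant at its lowest located minimum in the gas phase comes to 11.4 kcal/mol at B3LYP-D3(BJ)/def2-SVP, 10.8 kcal/mol at B3LYP/6-31G(d), 10.8 kcal/mol at M06-2X/6-31G(d) and 8.6 kcal/mol at ωB97M-V/def2-TZVP. I compare each with the level of the geometry. In electronic energy in the gas phase, the change from B3LYP-D3(BJ)/def2-SVP to B3LYP/6-31G(d)//B3LYP-D3(BJ)/def2-SVP moves the barrier, counted from the reactant at its lowest located minimum, by 0.6 kcal/mol, which counts as about the same. In the same way, in electronic energy in the gas phase, the change from B3LYP-D3(BJ)/def2-SVP to M06-2X/6-31G(d)//B3LYP-D3(BJ)/def2-SVP moves the barrier, counted from the reactant at its lowest located minimum, by 0.6 kcal/mol, which counts as about the same.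

The medium comes last. Going from the gas phase to a conductor-like polarizable continuum model of acetonitrile at B3LYP-D3(BJ)/def2-SVP, in electronic energy, moves the barrier, counted from the reactant at its lowest located minimum, by 0.2 kcal/mol, which counts as about the same. Then going from the gas phase to the SMD (solvation model based on density) continuum model of acetonitrile at B3LYP-D3(BJ)/def2-SVP, in electronic energy, moves the barrier, counted from the reactant at its lowest located minimum, by 0.3 kcal/mol, which counts as about the same. I change the solvent. Going from the gas phase to a conductor-like polarizable continuum model of toluene at B3LYP-D3(BJ)/def2-SVP, in electronic energy, moves the barrier, counted from the reactant at its lowest located minimum, by 0.1 kcal/mol, which counts as about the same. Then going from the gas phase to the SMD (solvation model based on density) continuum model of toluene at B3LYP-D3(BJ)/def2-SVP, in electronic energy, moves the barrier, counted from the reactant at its lowest located minimum, by 0.1 kcal/mol, which counts as about the same.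

Now the end of the step. The ring closure shows a reaction energy in electronic energy between the minima at the two ends of the path at B3LYP-D3(BJ)/def2-SVP in the gas phase that comes to -41.8 kcal/mol. The path ends with a reaction energy in electronic energy between the minima at the two ends of the path at ωB97M-V/def2-TZVP//B3LYP-D3(BJ)/def2-SVP in the gas phase that comes to -51.9 kcal/mol.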